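The forecaster had the drawn structures, the list of bonds that change, and the method to be used; it had no geometry of the saddle point and no energy. The starting material is `[H]/N=[C:9](/C[CH2:6][C:2](C)=O)[NH2:1]`, a chain with an amidine at one end and a methyl ketone at the other. The products are `N=[C:9]1C[CH2:6]1` and `C[C:2](=O)[NH2:1]`. Read off the drawings, the amino nitrogen N1 moves from the amidine carbon C9 to the ketone carbon C2, and the methylene carbon C6 moves the opposite way. C6-C9 forms and C2-N1 forms. C6-C2 breaks and C9-N1 breaks. The reacting atoms make a ring of four at the transition state, and one further methylene joins C9 to C6, so the ring that closes in the product has three members.

The forecaster pictured the swap as one event in which the chain would have to bring N1 over C2 and C6 over C9. It reasoned that the carbonyl group could take up the nitrogen, but that no lone pair or pi system would relay the electrons for the move of C6. The forecaster judged that shifting C6 from C2 to C9 without a carbanion or an enol on the way should be very costly for a neutral closed-shell molecule. A very high barrier was what it expected on those grounds. The forecaster thought that the three-membered ring with its exocyclic double bond and the change from amidine to plain imine would cost energy, and that the new amide would give only part of it back. It concluded that the transition state should therefore come late, with breaking bonds already long. For C6-C2 the forecaster expected a length clearly beyond a single bond but short of full separation. For C9-N1 it reasoned that the partial double-bond character of the amidine would resist stretching, yet it still expected a marked elongation.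

Now the computed saddle point, beginning with the carbon-carbon bond that has to go. The optimised structures have C6-C2 at 1.52 Å at the reactant end of the path and C6-C2 at 2.57 Å at the transition state. On this distance, the forecast of 2.15 Å for C6-C2 is 0.42 Å shorter than the calculated value. The carbon-nitrogen bond of the amidine comes next: the path starts with C9-N1 at 1.38 Å at the reactant end of the path and reaches C9-N1 at 1.58 Å at the transition state. The forecast of 1.95 Å for C9-N1 is 0.37 Å longer than the calculated value. The two new bonds stand at C6-C9 at 1.82 Å and C2-N1 at 1.51 Å.

Lengths alone do not say how much bonding is left, and for that a convention is needed: the bond orders are of Wiberg's kind, in the IAO basis and the charges are IAO charges, at B3LYP-D3(BJ)/def2-SVP. By that count, C6-C2 has covered 86% of the way to its product bond order at the transition state, while C9-N1 has covered 38% of the way to its product bond order. Among the forming bonds, C2-N1 has covered 67% of the way to its product bond order and C6-C9 has covered 54% of the way to its product bond order. On average the four forming and breaking bonds stand at 61% of their change in bond order. Concerning the place of the saddle point on the path, the blind forecast that the transition state would be late holds: the saddle point is late. The motion across the top is a matter of the ring closure: the structure has a single imaginary frequency of 501i cm-1, and C6-C9 makes up 70% of the stretching of the four forming and breaking bonds in the imaginary mode.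

What remains is the height of the climb. For the energies, barriers are counted from the minimum at the reactant end of the path; unless something else is named they are given in electronic energy, in the gas phase, at ωB97M-V/def2-TZVP//B3LYP-D3(BJ)/def2-SVP. The calculation arrives at a 95.4 kcal/mol barrier in electronic energy above the minimum at the reactant end of the path at ωB97M-V/def2-TZVP//B3LYP-D3(BJ)/def2-SVP in the gas phase. Set against that number, the blind forecast of 70.0 kcal/mol for the barrier in electronic energy above the minimum at the reactant end of the path at ωB97M-V/def2-TZVP//B3LYP-D3(BJ)/def2-SVP in the gas phase lies 25.4 kcal/mol under the calculated value.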